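We begin with the forecaster's first thought, and for that we need on the board what it looked at: `CC(=O)N(C)[C@@H:4]1[CH2:9][C@H:7]2[CH:1]=[CH:2][C@@H:6]1[CH:11]=[CH:8]2>>CC(=O)N(C)[CH:4]=[CH2:9].[cH:7]1[cH:1][cH:2][cH:6][cH:11][cH:8]1`. The step drawn here, read from left to right, is a retro-Diels-Alder loss of an alkene from a bicyclooctadiene to an arene. The forecaster reasoned that the gain of a benzene ring would be the driving force of the whole step.

Before we follow that thought, let us read the drawing slowly. C6 and C7 are the two bridgeheads of the reactant. Three two-carbon bridges join them: C1 and C2 in one, C11 and C8 in another, C4 and C9 in the third. C4 carries the amide nitrogen, and that nitrogen bears a methyl group and an acetyl group. C7-C9 breaks, C6-C4 breaks, and C4-C9 rises to a double bond. The pair C4 and C9 leaves as `C=CN(C)C(C)=O`, and the six carbons C7, C1, C2, C6, C11 and C8 remain as `c1ccccc1`.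

Now back to the forecaster, who had only this drawing to go on. The forecaster expected two strong carbon-carbon single bonds to stretch at once. It reasoned that the reward of the new ring would arrive only as the ring flattened and delocalized. The forecaster started from the unsubstituted framework and argued that the nitrogen on C4 should lower the demand of that parent. The forecaster thought the substituent would stabilize an asynchronous transition state and weaken the adjacent bond. It concluded on a single figure for the barrier in electronic energy.

For the lengths, the forecaster reasoned that the nitrogen lone pair could donate into any electron deficiency or radical character developing at C4. It expected C6-C4 to stretch further at the transition state than C7-C9. It guessed one distance for each of the two bonds. The forecaster judged that a strong driving force, moderate stretching and a partly formed ring would make the transition state central.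

That is the forecast on the board, and we turn to the calculation. The saddle point it locates has a single imaginary frequency of 600i cm-1. The path has a single stage. Let us take the bonds one at a time, and we begin at the other end of the path for reference. The optimised reactant has a C7-C9 distance of 1.57 Å at the reactant end of the path and a C6-C4 distance of 1.59 Å. At the saddle point we read a C7-C9 distance of 1.97 Å at the transition state. The forecast of 2.05 Å for C7-C9 was 0.08 Å too long, which counts as a hit. The partner bond stands at a C6-C4 distance of 2.20 Å. The forecast of 2.35 Å for C6-C4 was 0.15 Å too long, which counts as a hit.

Next we watch the motion itself along the imaginary mode. Of the stretching of the two breaking bonds in the imaginary mode, C7-C9 makes up 68%.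

We want bond orders now, so we fix what the word means here: the bond orders are of Wiberg's kind, in the IAO basis and the charges are IAO charges, at B3LYP-D3(BJ)/def2-SVP. The two breaking bonds at the saddle point show a C7-C9 bond order of 0.56 at the transition state and a C6-C4 bond order of 0.41. The departing pair of carbons shares a C4-C9 bond order of 1.33. Around the bridgehead C7 we write down a C7-C1 bond order of 1.16 and a C7-C8 bond order of 1.17. Around the bridgehead C6 we write down a C2-C6 bond order of 1.22 and a C6-C11 bond order of 1.21. The two ring bonds away from the bridgeheads carry a C1-C2 bond order of 1.68 and a C11-C8 bond order of 1.68.

What about the progress of the two breaking bonds on the way to the products? C7-C9 has covered 41% of the way to its product bond order, and C6-C4 has covered 55% of the way to its product bond order. The two breaking bonds have made 48% of their change in bond order on average, and the calculation assigns a synchronicity of 0.85 at the transition state. The blind forecast that the transition state would be central holds: the transition state is central.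

That leaves the energies, so we settle the convention on the board. Unless something else is named, an energy here is an electronic energy at ωB97M-V/def2-TZVP on geometries from B3LYP-D3(BJ)/def2-SVP in the gas phase, and a barrier is counted from the reactant at its lowest located minimum. The overall step comes with a reaction energy of -7.2 kcal/mol in electronic energy between the separate, relaxed molecules of the two sides at ωB97M-V/def2-TZVP//B3LYP-D3(BJ)/def2-SVP in the gas phase.

We also ask what a surrounding continuum does to the climb. Going from the gas phase to the SMD (solvation model based on density) continuum model of acetonitrile at B3LYP-D3(BJ)/def2-SVP, in electronic energy, moves the barrier, counted from the reactant at its lowest located minimum, by 0.0 kcal/mol, which counts as about the same. Going from the gas phase to the SMD (solvation model based on density) continuum model of toluene at B3LYP-D3(BJ)/def2-SVP, in electronic energy, moves the barrier, counted from the reactant at its lowest located minimum, by 0.3 kcal/mol, which counts as about the same.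

Now we line up the functionals and basis sets side by side, and we end on the climb itself. Keeping the structures of the saddle point and of the minima on both sides as B3LYP-D3(BJ)/def2-SVP gave them, the barrier in electronic energy above the reactant at its lowest located minimum in the gas phase is 25.6 kcal/mol at B3LYP-D3(BJ)/def2-SVP, 25.5 kcal/mol at B3LYP-D3(BJ)/6-31G(d), 31.2 kcal/mol at M06-2X/6-31G(d), 29.2 kcal/mol at M06-2X/def2-TZVP and 32.9 kcal/mol at ωB97M-V/def2-TZVP. The blind forecast of 34.0 kcal/mol for the barrier in electronic energy above the reactant at its lowest located minimum at ωB97M-V/def2-TZVP//B3LYP-D3(BJ)/def2-SVP in the gas phase was 1.1 kcal/mol too high, which counts as a hit.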